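In `C[C:6](=[O:9])[CH-:2][N+:4]#[C:3]c1ncco1>>C[c:6]1[o:9][c:3](-c2ncco2)[n:4][cH:2]1`, an acetyl group and an oxazole ring stand at the two ends of the reacting chain. C6 is the carbonyl carbon of the acetyl group, carrying the methyl group and O9, and it is bonded to C2. C3 carries the oxazole ring, attached through the ring carbon that lies between that ring's oxygen and nitrogen.

The step drawn here, read from left to right, is a ring closure of a C-acyl nitrile ylide to an oxazole.

What is each molecule? The reactant is an open chain bearing one ring. C2 has one hydrogen and the formal negative charge, while N4 has the formal positive charge and a triple bond to C3. The product is neutral and has two oxazole rings joined by a single bond. The new ring is five-membered and contains C6, O9, C3, N4 and C2.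

Which bond is new? C3-O9 forms, and this closes the ring. Is any link between two atoms gone? As drawn, no bond breaks.

What happens to the bonds already present? In the drawn product, C6-O9 drops to a single bond. C2-C6 rises to a double bond. C3-N4, triple in the reactant, drops to a double bond.

A reaction energy is the difference between the reactant and the product, each at its lowest located minimum; electronic energies in the gas phase are used throughout; the geometries come from B3LYP-D3(BJ)/def2-SVP and stay the same at both levels.

The reaction energy of this step is -40.5 kcal/mol at B3LYP-D3(BJ)/def2-SVP, -48.4 kcal/mol at ωB97M-V/def2-TZVP; the shift is -7.9 kcal/mol.

For this class (54 counted steps), the median shift is -7.9 kcal/mol, with eight of ten between -8.7 kcal/mol and -6.6 kcal/mol; among those counted, this step lies inside that span.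

As to a further step of the class, take 7.9 kcal/mol off the value at B3LYP-D3(BJ)/def2-SVP, and the result estimates that step's reaction energy at ωB97M-V/def2-TZVP, usually to within 1.3 kcal/mol, that span's farthest reach from its median; that margin is on the change of level alone.

On this step -40.5 kcal/mol less 7.9 kcal/mol gives -48.4 kcal/mol, which is the value computed at ωB97M-V/def2-TZVP to the tenth; the rule aside, 7.9 kcal/mol separates the value at B3LYP-D3(BJ)/def2-SVP from the value at ωB97M-V/def2-TZVP.

How often such an estimate holds was counted on some computed cases of the class; for further cases it may hold less often.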